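How far does the barrier of this step differ when the same saddle point is taken to other levels of theory?

Let us start from the drawing and go through it slowly: `C/[CH:9]=[S+:3]/[O-:1].C=CC(=O)[CH:2]=[CH2:6]>>C=CC(=O)[C@@H:2]1[O:1][S:3][C@@H:9](C)[CH2:6]1`. In the first partner, C9 carries a methyl group and one hydrogen and is doubly bonded to S3. S3 has a formal positive charge and carries O1, which has a formal negative charge. In the second partner, C6 is a methylene end doubly bonded to C2, and C2 stands next to a carbonyl carbon, whose other side carries a vinyl group. That vinyl group and the carbonyl group appear unchanged on the right of the arrow.

Now compare the two sides. C9-C6 forms and O1-C2 forms. C9-S3 drops to a single bond, and C6-C2 drops to a single bond. The product holds a five-membered ring made of C2, O1, S3, C9 and C6.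

As drawn, from left to right, this step is a 1,3-dipolar cycloaddition of a sulfine (a thiocarbonyl oxide) to an alkene.

Next, where the geometries come from. The saddle point and the minima on both sides were optimised at B3LYP-D3(BJ)/def2-SVP. The saddle point is exo, with the carbonyl group s-cis to the reacting C6-C2 double bond, and at it the reacting atoms form a ring of five atoms. Each other level is a single point on those geometries, and there are two of them. What does PBE0-D3(BJ)/def2-SVP do to the barrier? What does ωB97M-V/def2-TZVP do to it? And how high is the barrier at each level?

One convention comes first. Unless something else is named, an energy here is an electronic energy at B3LYP-D3(BJ)/def2-SVP in the gas phase, and a barrier is counted from the separated molecules.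

Take the single points in the order just named. For the first of them, in electronic energy in the gas phase, the change from B3LYP-D3(BJ)/def2-SVP to PBE0-D3(BJ)/def2-SVP//B3LYP-D3(BJ)/def2-SVP moves the barrier, counted from the separated molecules, by 0.7 kcal/mol, which counts as about the same. For the second, in electronic energy in the gas phase, the change from B3LYP-D3(BJ)/def2-SVP to ωB97M-V/def2-TZVP//B3LYP-D3(BJ)/def2-SVP raises the barrier, counted from the separated molecules, by 11.5 kcal/mol.

With those two shifts in view, turn to the barriers themselves. Written out level by level, the barrier in electronic energy above the separated molecules in the gas phase, always with the saddle point and the minima on both sides as optimised at B3LYP-D3(BJ)/def2-SVP, comes to 2.7 kcal/mol at B3LYP-D3(BJ)/def2-SVP, 2.0 kcal/mol at PBE0-D3(BJ)/def2-SVP and 14.2 kcal/mol at ωB97M-V/def2-TZVP.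

What about the energy between the two sides of the drawing? The optimised minima come with a reaction energy of -45.1 kcal/mol in electronic energy between the separate, relaxed molecules of the two sides at B3LYP-D3(BJ)/def2-SVP in the gas phase. The first single point supplies a reaction energy of -52.4 kcal/mol in electronic energy between the separate, relaxed molecules of the two sides at PBE0-D3(BJ)/def2-SVP//B3LYP-D3(BJ)/def2-SVP in the gas phase. The second supplies a reaction energy of -36.2 kcal/mol in electronic energy between the separate, relaxed molecules of the two sides at ωB97M-V/def2-TZVP//B3LYP-D3(BJ)/def2-SVP in the gas phase.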